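`O=[CH:7][O:5][CH:2](O)O`

Which of the bonds C7-H2, C2-H2, C7-O5 and C2-O5 are made and which are broken in `O=[CH:7][O:5][CH:2](O)O>>O[C:2](O)=[O:5].O=[CH2:7]`, and what barrier does this step carry? A carbon-hydrogen bond forms, a carbon-hydrogen bond breaks, a carbon-oxygen bond breaks and a carbon-oxygen single bond becomes a double bond: this step and the other members of its class, steps that start from one molecule, taken from two public data sets and computed anew, share this pattern of bonds. In the steps of one class the same bonds change and the same ones share an atom; the members have at most 9 non-hydrogen atoms. Of the four bonds in question, C7-H2 forms, C2-H2 and C7-O5 break, and C2-O5 rises to a double bond. The reactant `O=[CH:7][O:5][CH:2](O)O` is a formate ester, neutral and acyclic. Its formyl carbon C7 bears a doubly bound oxygen and one hydrogen, and its third neighbour is the ester oxygen O5. O5 joins C7 to C2, which carries two hydroxyl groups and the hydrogen H2. H2 therefore starts on the carbon at the far side of the ester oxygen and has to end on the formyl carbon. The two carbon atoms are linked through O5 alone, so the loss of C7-O5 splits the one molecule into two. At the saddle point C2, O5, C7 and H2 form a ring of four atoms. The products are carbonic acid, `O[C:2](O)=[O:5]`, in which C2 now bears O5 as a doubly bound oxygen beside its two hydroxyl groups, and formaldehyde, `O=[CH2:7]`, in which C7 now bears the former H2 in the place of O5. In this class one molecule passes through the saddle point; level, geometries and harmonic frequencies: B3LYP-D3(BJ)/def2-SVP; an ideal gas, 298.15 K, 1 atm; barriers count from the minimum at the reactant end of the path. Three terms lead from the electronic barrier to the free energy of activation: zero-point energy, thermal enthalpy, and minus the temperature times the entropy, each as a change. A correction of -2.8 kcal/mol leads from this step's barrier of 57.0 kcal/mol in electronic energy to 54.2 kcal/mol in free energy. Four in five of 63 counted steps of the class show a correction from -5.7 kcal/mol to -2.8 kcal/mol, median -4.1 kcal/mol; this step's correction lies at the upper end of that range. For a further step of the class: its electronic barrier less 4.1 kcal/mol, margin 1.6 kcal/mol: enough in at least four of five counted steps. Here: 52.9 kcal/mol with the median correction, 54.2 kcal/mol by the calculation: 1.3 kcal/mol apart, inside the margin.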